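In `N#C[C@@H](N)[CH2:4][OH:6]>>[H][H].N#C[C@@H](N)[CH:4]=[O:6]` the bonds to be made and broken are these: H4-H6 forms, C4-H4 breaks and O6-H6 breaks. The steps of one class all share one pattern of changing bonds between the same elements; in this step a hydrogen-hydrogen bond forms, a carbon-hydrogen bond breaks, a hydrogen-oxygen bond breaks and a carbon-oxygen single bond becomes a double bond; the members are steps that start from one molecule, taken from two public data sets and computed anew. The class takes in which changing bonds share an atom and leaves out all else in a structure; in size the members go up to 9 non-hydrogen atoms.

The starting material is one small molecule, a three-carbon chain with a cyano group at one end and a primary alcohol at the other. C4 is the alcohol carbon, a methylene carbon carrying two hydrogens, and H4 is the one of the pair that departs. O6 is the hydroxyl oxygen and carries H6 as its single hydrogen. The remaining neighbour of C4 is the stereocentre of the molecule, a carbon carrying the amino group, the cyano group and one hydrogen. C4 and O6 are the two heavy atoms among the reacting atoms, and the two departing hydrogens come from these adjacent atoms, one from carbon and one from oxygen. No base, acid or metal is drawn: one molecule goes in and two come out. At the saddle point C4, H4, H6 and O6 form a ring of four atoms. The products are a hydrogen molecule, made of H4 and H6, and an aldehyde: C4-O6 rises to a double bond, C4 now bears one hydrogen, and O6 bears none.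

Electronic energies in the gas phase, barriers from the minimum at the reactant end of the path; both levels on geometries from B3LYP-D3(BJ)/def2-SVP. This step's barrier is 99.5 kcal/mol at M06-2X/def2-TZVP and 97.9 kcal/mol at ωB97M-V/def2-TZVP: it moves by -1.6 kcal/mol. Eight of ten of the 106 steps of its class computed alike show a move between -2.7 kcal/mol and -1.4 kcal/mol, with a median of -1.8 kcal/mol: this step lies inside that span. What to allow for on a next step of this class computed alike: 0.9 kcal/mol around the barrier at M06-2X/def2-TZVP with the class's median added, as in eight of ten or more of these steps. With nothing added this step's barriers at M06-2X/def2-TZVP and at ωB97M-V/def2-TZVP lie 1.6 kcal/mol apart; once the median is added the distance is 0.2 kcal/mol (the sum: 97.7 kcal/mol): within the allowance. The 106 steps counted include this step.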